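Note to self, start from the drawing. The ring on the left of `C[C:6]1=[CH:1][S:3][C@H:2]1c1ccco1>>C/[C:6]([CH:1]=[S:3])=[CH:2]\c1ccco1` runs S3, C1, C6, C2, with S3 between C1 and C2. C2 carries a furan ring and one hydrogen, C6 carries the methyl group, and C1 carries one hydrogen. So the furan ring stands right on the carbon that loses its bond to sulfur, and the methyl group stands on the carbon next door.

The step drawn here, read from left to right, is a four-electron ring opening of a 2H-thiete.

Reading the two sides against each other: S3-C2 breaks, S3-C1 rises to a double bond, C6-C2 rises to a double bond and C1-C6 drops to a single bond. The furan ring stays on C2 and the methyl group stays on C6. The saddle point and the minima on both sides were optimised at B3LYP-D3(BJ)/def2-SVP in the gas phase, and every other level here is a single point on those structures.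

Open questions for these notes: how high is the barrier at each level? What does the reaction energy come to at each? And how far does each single point sit from the geometry's own level?

Unless something else is named, barriers are counted from the reactant at its lowest located minimum and given in electronic energy, in the gas phase, at B3LYP-D3(BJ)/def2-SVP. For the geometry's own level, the calculation has a 13.8 kcal/mol barrier above the reactant at its lowest located minimum, in electronic energy at B3LYP-D3(BJ)/def2-SVP in the gas phase. A single point with the same basis set comes to a 13.4 kcal/mol barrier above the reactant at its lowest located minimum, in electronic energy at B3LYP/def2-SVP//B3LYP-D3(BJ)/def2-SVP in the gas phase. Changing the basis set brings a 12.2 kcal/mol barrier above the reactant at its lowest located minimum, in electronic energy at B3LYP/6-31G(d)//B3LYP-D3(BJ)/def2-SVP in the gas phase. Next name along the row: a 20.1 kcal/mol barrier above the reactant at its lowest located minimum, in electronic energy at M06-2X/6-31G(d)//B3LYP-D3(BJ)/def2-SVP in the gas phase. Its partner with the other basis set has a 20.7 kcal/mol barrier above the reactant at its lowest located minimum, in electronic energy at M06-2X/6-311+G(d,p)//B3LYP-D3(BJ)/def2-SVP in the gas phase. The last level in my notes comes out at a 21.1 kcal/mol barrier above the reactant at its lowest located minimum, in electronic energy at ωB97X-D/6-311+G(d,p)//B3LYP-D3(BJ)/def2-SVP in the gas phase.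

Now the other end of the step, the product against the reactant. The geometry's own level has a reaction energy that comes to -15.6 kcal/mol between the reactant and the product, each at its lowest located minimum, in electronic energy at B3LYP-D3(BJ)/def2-SVP in the gas phase. The single point with the same basis set has a reaction energy that comes to -15.9 kcal/mol between the reactant and the product, each at its lowest located minimum, in electronic energy at B3LYP/def2-SVP//B3LYP-D3(BJ)/def2-SVP in the gas phase. With the changed basis set there is a reaction energy that comes to -16.6 kcal/mol between the reactant and the product, each at its lowest located minimum, in electronic energy at B3LYP/6-31G(d)//B3LYP-D3(BJ)/def2-SVP in the gas phase. The next name along the row has a reaction energy that comes to -11.0 kcal/mol between the reactant and the product, each at its lowest located minimum, in electronic energy at M06-2X/6-31G(d)//B3LYP-D3(BJ)/def2-SVP in the gas phase. Its partner shows a reaction energy that comes to -10.0 kcal/mol between the reactant and the product, each at its lowest located minimum, in electronic energy at M06-2X/6-311+G(d,p)//B3LYP-D3(BJ)/def2-SVP in the gas phase. For the last level, the calculation ends on a reaction energy that comes to -8.8 kcal/mol between the reactant and the product, each at its lowest located minimum, in electronic energy at ωB97X-D/6-311+G(d,p)//B3LYP-D3(BJ)/def2-SVP in the gas phase.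

Back to the barrier for the distances between levels, in the same sequence. Start with the shared basis set: set against B3LYP-D3(BJ)/def2-SVP, B3LYP/def2-SVP//B3LYP-D3(BJ)/def2-SVP moves the barrier, counted from the reactant at its lowest located minimum, by 0.4 kcal/mol: the two values count as about the same; both barriers are in electronic energy in the gas phase. With the changed basis set, set against B3LYP-D3(BJ)/def2-SVP, B3LYP/6-31G(d)//B3LYP-D3(BJ)/def2-SVP lowers the barrier, counted from the reactant at its lowest located minimum, by 1.6 kcal/mol (this shift includes the effect of dropping the dispersion correction); both barriers are in electronic energy in the gas phase. On to the next name, set against B3LYP-D3(BJ)/def2-SVP, M06-2X/6-31G(d)//B3LYP-D3(BJ)/def2-SVP raises the barrier, counted from the reactant at its lowest located minimum, by 6.3 kcal/mol; both barriers are in electronic energy in the gas phase. For its partner, set against B3LYP-D3(BJ)/def2-SVP, M06-2X/6-311+G(d,p)//B3LYP-D3(BJ)/def2-SVP raises the barrier, counted from the reactant at its lowest located minimum, by 6.9 kcal/mol; both barriers are in electronic energy in the gas phase. And for the last level, set against B3LYP-D3(BJ)/def2-SVP, ωB97X-D/6-311+G(d,p)//B3LYP-D3(BJ)/def2-SVP raises the barrier, counted from the reactant at its lowest located minimum, by 7.3 kcal/mol; both barriers are in electronic energy in the gas phase.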